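I read the drawing before anything else: `c1(OC(C)(C)[C:3](=O)[O-:4])ccc(NC(=O)c2ccc(Cl)cc2)cc1.[CH3:6][Br:7]>>c1(ccc(OC([C:3](=O)[O:4][CH3:6])(C)C)cc1)NC(c1ccc(cc1)Cl)=O.[Br-:7]`. In the substrate, C3 is the carboxylate carbon, and O4 carries the negative charge. The carbon next to C3 bears two methyl groups and an aryloxy oxygen. That oxygen sits on a benzene ring, with an amide nitrogen para to it, and the amide leads on to a chlorinated ring. In the bromomethane, C6 is a methyl carbon bonded to Br7. What happens here is a displacement of halide from an alkyl halide by a carboxylate. I commit to the bonds. One bond forms, O4-C6. One bond breaks, C6-Br7. In the product, the ester group holds O4 between C3 and C6, and bromide stands alone.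

Now I take the blind forecast made from these structures. The forecaster pictured attack at C6 from the side opposite Br7. It reasoned that the anion would be a strong nucleophile. It also reasoned that the charge would be shared over two oxygens and that the aryloxy oxygen would make the carboxylate slightly less basic. The forecaster expected the electronic energy of the transition state to lie close to that of the separated partners, or slightly below it. It reasoned that joining two species would cost entropy and leave a positive free energy barrier. The forecaster expected a somewhat early transition state. It thought C6-Br7 would have to stretch substantially all the same. It expected O4-C6 to remain long compared with a finished ester bond.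

I go to the transition state. The optimised structure has 2.02 Å for O4-C6 and 2.39 Å for C6-Br7 in the transition structure. I also find O4-C6-Br7 at 176° at the transition state. The blind forecast of 2.05 Å for O4-C6 in the transition structure ended up 0.03 Å too long. On the other bond, the guess of 2.29 Å for C6-Br7 lay 0.10 Å too short. Beside these I set the two outer pictures, with C6-Br7 measuring 1.97 Å in the path's first minimum and O4-C6 measuring 1.44 Å at the product end of the path.

Next I ask about the bonding. Charges and Wiberg bond orders were computed with GFN2-xTB. I read an O4-C6 bond order of 0.32 in the transition structure and a C6-Br7 bond order of 0.57. Inside the carboxylate I note a C3-O4 bond order of 1.39. Which partner gives electrons? The substrate has given up charge at the saddle point, and the bromomethane has taken up charge at the saddle point.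

How high does the barrier lie? Energies and structures were produced by OrbMol v2, a neural network potential. Values are gas-phase free energy (low modes treated after Grimme, 1 atm and 298 K), measured from the isolated molecules, except where stated. The computation shows a 14.2 kcal/mol barrier. The blind guess of 9.0 kcal/mol for the barrier lay 5.2 kcal/mol too low. One question remains: where does the step finish? I get a -2.1 kcal/mol reaction energy between the separate, relaxed molecules of both sides. One starting conformer stands behind the barrier. The potential was trained to match ωB97M-V in def2-TZVPD.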